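Let us read the board from the groups inward. The reaction in front of us is `[N-:5]=[N+:7]=[O:1].CC[C:9]1=[CH:8]CCCC1>>CC[C@:9]12CCCC[C@H:8]1[O:1][N:7]=[N:5]2`. On the left, nitrous oxide is a chain of three atoms: N5 stands at one end with the formal negative charge, N7 stands in the middle with the formal positive charge, and O1 stands at the other end. The alkene lies in a ring of six carbons. C9 carries the ethyl group and a ring methylene, and it bears no hydrogen. C8 carries one hydrogen and a ring methylene. Counting around the double bond, C9 has three carbon neighbours and C8 has two.

Now we compare the two sides of the arrow. Two bonds form, O1-C8 and N5-C9. C8-C9 drops to a single bond, and O1-N7 drops to a single bond. As drawn, N5 and N7 are joined by a double bond in the product. O1, N7, N5, C9 and C8 make a ring of five atoms there, sharing C8 and C9 with the carbon ring. The ethyl group stays on C9, and the hydrogen stays on C8.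

The step drawn here, read from left to right, is a 1,3-dipolar cycloaddition of nitrous oxide to an alkene.

To follow the step, we want a scale for energy and a scale for bonds. What follows is electronic energy at B3LYP-D3(BJ)/def2-SVP in the gas phase, with each barrier counted from the complex of the two partners, wherever nothing else is named. Likewise, bond orders are Wiberg bond orders in the IAO basis.

On the path, we keep our eyes on O1 and C8, and on N5 and C9. The point at 3% of the stretch of the path in which the bonds change has an electronic energy at B3LYP-D3(BJ)/def2-SVP in the gas phase of 16.6 kcal/mol above the complex of the two partners, with 2.46 Å for O1-C8 (bond order 0.05), 2.42 Å for N5-C9 (0.06).

Where does the transition state lie? The transition state is reached at 45% of the stretch of the path in which the bonds change.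

How high does it stand? The calculation gives a barrier of 29.0 kcal/mol in electronic energy above the complex of the two partners at B3LYP-D3(BJ)/def2-SVP in the gas phase. Beside it stands a barrier of 33.1 kcal/mol in electronic energy above the complex of the two partners at ωB97M-V/def2-TZVP//B3LYP-D3(BJ)/def2-SVP in the gas phase.

How far have the bond changes come at that transition state? Judged by how far the bond changes have come at the transition state, 41% on average (under 40% early, over 60% late), the transition state is central; the per cent of the stretch says where it lies on the way, which is another measure. We can write one more line on the board: along the path the bonds change in one stage.

Then we go back to the pairs O1 and C8, N5 and C9, on the other side of the transition state. The point at 97% of the stretch of the path in which the bonds change has an electronic energy at B3LYP-D3(BJ)/def2-SVP in the gas phase of 4.9 kcal/mol above the complex of the two partners, with 1.59 Å for O1-C8 (bond order 0.83), 1.55 Å for N5-C9 (0.90).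

From the point at 97% of that stretch the energy has 7.2 kcal/mol yet to fall to the minimum at the product end of the path. The whole step has a -2.3 kcal/mol reaction energy in electronic energy between the minima at the two ends of the path at B3LYP-D3(BJ)/def2-SVP in the gas phase.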